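Bonds to be made and broken in `COC(=O)[C@H]1C(C)(C)[C@H:1]2[N:9]=[N:5][C@:2]1(CO)[N:4]=[N:6]2>>COC(=O)[C@H]1C(C)(C)[CH:1]=[N:9][N:5]=[C:2]1CO.[N:6]#[N:4]`: C2-N4 breaks, N6-C1 breaks, and no pair of atoms that was apart on the left ends up bonded on the right. In the reactant, C1 and C2 are the bridgeheads, and three bridges join them: the N9-N5 unit, the N4-N6 unit and a two-carbon bridge. C2 carries the hydroxymethyl group. In the carbon bridge, the carbon with the ester group stands next to C2, and the carbon with the two methyl groups stands next to C1. As drawn, N4-N6 leaves as the triple bond of dinitrogen, C2-N5 and C1-N9 each rise to a double bond, and N9-N5 drops to a single bond. What stays behind is a six-membered ring holding C1, N9, N5, C2 and the two carbons of the bridge. The step drawn here, read from left to right, is a retro-Diels-Alder loss of dinitrogen from the bridged adduct of an azine and an alkene or allene.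

How high is the barrier, and what does each other level do to that number? How does the reaction energy read across the same levels? The level is B3LYP-D3(BJ)/def2-SVP in the gas phase, the energies are given in electronic energy and a barrier is counted from the reactant at its lowest located minimum, unless something else is named. The saddle point and the minima on both sides were optimised at this level, and every other level here is a single point on those geometries.

Shifts come first. Same functional, other basis set: going from B3LYP-D3(BJ)/def2-SVP to B3LYP-D3(BJ)/def2-TZVP//B3LYP-D3(BJ)/def2-SVP, in electronic energy in the gas phase, lowers the barrier, counted from the reactant at its lowest located minimum, by 2.5 kcal/mol. Now a level that changes both functional and basis set: going from B3LYP-D3(BJ)/def2-SVP to M06-2X/6-311+G(d,p)//B3LYP-D3(BJ)/def2-SVP, in electronic energy in the gas phase, raises the barrier, counted from the reactant at its lowest located minimum, by 1.2 kcal/mol. Another level that changes both: going from B3LYP-D3(BJ)/def2-SVP to PBE0-D3(BJ)/def2-TZVP//B3LYP-D3(BJ)/def2-SVP, in electronic energy in the gas phase, raises the barrier, counted from the reactant at its lowest located minimum, by 1.6 kcal/mol. Next, the basis set stays and only the functional is swapped: going from B3LYP-D3(BJ)/def2-SVP to ωB97X-D/def2-SVP//B3LYP-D3(BJ)/def2-SVP, in electronic energy in the gas phase, raises the barrier, counted from the reactant at its lowest located minimum, by 4.3 kcal/mol. Then that same functional with the basis set of the second level: going from B3LYP-D3(BJ)/def2-SVP to ωB97X-D/def2-TZVP//B3LYP-D3(BJ)/def2-SVP, in electronic energy in the gas phase, raises the barrier, counted from the reactant at its lowest located minimum, by 2.1 kcal/mol.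

Written out for this one saddle point, the barrier in electronic energy above the reactant at its lowest located minimum in the gas phase, always with the saddle point and the minima on both sides as optimised at B3LYP-D3(BJ)/def2-SVP, comes to 10.8 kcal/mol at B3LYP-D3(BJ)/def2-SVP, 8.3 kcal/mol at B3LYP-D3(BJ)/def2-TZVP, 12.0 kcal/mol at M06-2X/6-311+G(d,p), 12.4 kcal/mol at PBE0-D3(BJ)/def2-TZVP, 15.1 kcal/mol at ωB97X-D/def2-SVP and 12.9 kcal/mol at ωB97X-D/def2-TZVP.

Now the two sides as separate molecules, with dinitrogen gone. At the geometry's own level, the calculation has a -32.7 kcal/mol reaction energy in electronic energy between the separate, relaxed molecules of the two sides at B3LYP-D3(BJ)/def2-SVP in the gas phase. The change of basis set on that functional brings a -40.5 kcal/mol reaction energy in electronic energy between the separate, relaxed molecules of the two sides at B3LYP-D3(BJ)/def2-TZVP//B3LYP-D3(BJ)/def2-SVP in the gas phase. The next two levels in my order carry a -37.3 kcal/mol reaction energy in electronic energy between the separate, relaxed molecules of the two sides at M06-2X/6-311+G(d,p)//B3LYP-D3(BJ)/def2-SVP in the gas phase and a -31.0 kcal/mol reaction energy in electronic energy between the separate, relaxed molecules of the two sides at PBE0-D3(BJ)/def2-TZVP//B3LYP-D3(BJ)/def2-SVP in the gas phase. The pair on the remaining functional carries a -32.0 kcal/mol reaction energy in electronic energy between the separate, relaxed molecules of the two sides at ωB97X-D/def2-SVP//B3LYP-D3(BJ)/def2-SVP in the gas phase and a -39.1 kcal/mol reaction energy in electronic energy between the separate, relaxed molecules of the two sides at ωB97X-D/def2-TZVP//B3LYP-D3(BJ)/def2-SVP in the gas phase.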